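`c1(c2cc(ccc2n(C)c1)C(=O)O)[S:8][CH:6]1[CH2:1][CH2:5][N:4]([O:2]C)[CH2:7][CH2:3]1`

An indole, with a methyl group on its nitrogen and a carboxylic acid on its benzene ring, reaches through S8 to C6, and a methoxy group hangs from N4 through O2. Both groups sit at opposite ends of the ring we are watching: `c1(c2cc(ccc2n(C)c1)C(=O)O)[S:8][CH:6]1[CH2:1][CH2:5][N:4]([O:2]C)[CH2:7][CH2:3]1`. No bond forms or breaks: this is a piperidine ring moving out of its chair. We follow C7-C3-C6-C1-C5-N4, which takes in every ring atom, with S8 and O2 riding on its two far points. Behind both energies and geometries stands OrbMol v2, a neural network potential. The drawing leaves several questions open on our board. Where do S8 and O2 stand at the start? What shape does the ring reach at the end? Does the geometry at N4 change along the way? How far does the ring pucker along the path? What does the motion cost? In the chair, S8 on C6 is equatorial and O2 on N4 is axial. The path starts from this chair, which need not be the lower one. From the chair the ring passes to a twist-boat. The sum of the three bond angles at N4 is about 340° in the chair, 340° at the saddle and about 335° in the twist-boat. The total pucker of the ring reads 0.56 Å at the saddle point, against 0.49 Å in the chair and 0.77 Å in the twist-boat. The potential approximates ωB97M-V in def2-TZVPD. Now we turn to the energies along the path. The measure is gas-phase electronic energy, from the first minimum. Out of the chair, the ring climbs over a 7.8 kcal/mol barrier. The barrier is that of a single initial conformer. End minus start comes to 0.2 kcal/mol, and the two count as level. Other ways out of this chair, and the other chair, were not computed.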